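A phenyl ring and a furan ring sit directly on two of the reacting carbons in the step `c1ccc([C:2]#[N+:4][CH2-:6])cc1.c1cc([C:9]#[CH:5])co1>>c1ccc([C:2]2=[N:4][CH2:6][CH:5]=[C:9]2c2ccoc2)cc1`. As drawn, from left to right, this step is a 1,3-dipolar cycloaddition of a nitrile ylide to an alkyne. In the ylide `[CH2-:6][N+:4]#[C:2]c1ccccc1`, the phenyl group stands on C2, which is triple-bonded to N4. N4 carries the formal positive charge and is singly bonded to C6, a methylene end that carries the formal negative charge. C2 and C6 are the two carbon ends of this chain of three atoms, and N4, between them, bears no other group. In the alkyne `[CH:5]#[C:9]c1ccoc1`, C9 bears the furan ring, joined through a ring carbon that has no bond to the oxygen, and C5 is the terminal carbon, with one hydrogen. Each end of the ylide meets one alkyne carbon: C2-C9 forms between the carbon bearing the phenyl group and the carbon bearing the furan ring, and C6-C5 forms between the methylene end and the terminal alkyne carbon. C9-C5, a triple bond in the alkyne, is drawn as a double bond in the product, and the carbon-nitrogen triple bond of the ylide is drawn there as a double bond as well. The product `[CH:5]1=[C:9](c2ccoc2)[C:2](c2ccccc2)=[N:4][CH2:6]1` has no formal charges and holds one new five-membered ring, made up of C2, N4, C6, C5 and C9, in which the phenyl and furan rings stand on neighbouring carbons. Gas phase, electronic energies, barriers from the separated molecules; the geometries come from B3LYP-D3(BJ)/def2-SVP. +3.0 kcal/mol: by so much this step's barrier moves from B3LYP-D3(BJ)/def2-SVP, 4.6 kcal/mol, to ωB97M-V/def2-TZVP, 7.6 kcal/mol. Of its class 143 steps are computed alike: for them that move has a median of +2.8 kcal/mol, and eight of ten lie between +2.2 kcal/mol and +3.5 kcal/mol: this step lies inside that span. The barrier at ωB97M-V/def2-TZVP of a next step computed alike is estimated by its barrier at B3LYP-D3(BJ)/def2-SVP with the class's median added, give or take 0.7 kcal/mol: of the steps counted, eight of ten or more bear that out. Taken as it is, this step's barrier at B3LYP-D3(BJ)/def2-SVP misses the one at ωB97M-V/def2-TZVP by 3.0 kcal/mol; with the median added it reads 7.4 kcal/mol and misses by 0.2 kcal/mol: within the allowance. The 143 steps counted include this step.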